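What could the forecaster see, and what could it not? It had the drawing and the list of bonds that change: `CC(C)C[C:9]1=[C:4](Cl)[CH2:1][C:3](=[O:7])[CH2:5]1>>CC(C)C[C:9]([C:4](Cl)=[CH2:1])=[CH2:5].[C-:3]#[O+:7]`. It had no energy, no length and no bond order from the calculation. As drawn, from left to right, this step is a cheletropic loss of carbon monoxide from a cyclic ketone to a diene.

What does the drawing fix? The ring of the drawn ketone has five atoms. Going round it, one meets C9, C4, C1, C3 and C5. C3 carries O7, C4 carries chlorine and C9 carries an isobutyl group, and a double bond joins C4 and C9. Two bonds break, C1-C3 and C5-C3, and C3 leaves with O7 as carbon monoxide. C1-C4 rises to a double bond, C9-C5 rises to a double bond, C3-O7 rises to a triple bond, and C4-C9 drops to a single bond. The open chain left behind is `C=C(Cl)C(=C)CC(C)C`. The drawing leaves open what all this costs and what the molecule looks like on the way.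

The forecaster reasoned that two strong carbon-carbon sigma bonds would have to stretch before the developing diene conjugation paid anything back. The forecaster guessed a figure for the barrier from that cost. It judged that the substituents would have limited influence because they stood on C4 and C9 and not on the breaking bonds. It thought the chlorine on C4 would stabilise the developing double bond at C1-C4 a little. It expected C1-C3 to be slightly further along than C5-C3 for that reason. The isobutyl group on C9 was thought to exert only weak effects. The forecaster pictured a mildly uneven saddle point with C1-C3 somewhat longer than C5-C3. It reasoned that the bonds would already be stretched at that point, that the diene would not yet be formed and that carbon monoxide would still be bound. The forecaster concluded that the transition state should lie in the middle of the path.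

Three things have to be known now: how high, how long, and how much of the way. The height of the climb is the first unknown. An energy needs its terms fixed: unless something else is named, an energy here is an electronic energy at ωB97M-V/def2-TZVP on geometries from B3LYP-D3(BJ)/def2-SVP in the gas phase, and a barrier is counted from the reactant at its lowest located minimum. The calculation gives a 58.0 kcal/mol barrier in electronic energy above the reactant at its lowest located minimum at ωB97M-V/def2-TZVP//B3LYP-D3(BJ)/def2-SVP in the gas phase. The blind forecast of 50.0 kcal/mol for the barrier in electronic energy above the reactant at its lowest located minimum at ωB97M-V/def2-TZVP//B3LYP-D3(BJ)/def2-SVP in the gas phase came out 8.0 kcal/mol too low. What separates the two sides once the carbon monoxide has gone? The step carries a reaction energy of 27.5 kcal/mol in electronic energy between the separate, relaxed molecules of the two sides at ωB97M-V/def2-TZVP//B3LYP-D3(BJ)/def2-SVP in the gas phase.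

Next come the lengths. The bond to ask about is C1-C3. The optimised structures have C1-C3 at 1.54 Å at the reactant end of the path, then C1-C3 at 2.12 Å at the transition state. The forecast of 2.22 Å for C1-C3 came out 0.10 Å too long, which counts as a hit. What of the second breaking bond? Here the path runs from C5-C3 at 1.53 Å at the reactant end of the path to C5-C3 at 2.12 Å at the transition state. The forecast of 2.14 Å for C5-C3 came out 0.02 Å too long, which counts as a hit. Set beside each other, C1-C3 at the transition state, 2.12 Å, and C5-C3, 2.12 Å, are about the same.

A length alone leaves open how much bonding remains. That takes a definition: by bond order is meant the Wiberg bond order in the IAO basis, by charge the IAO charge, at B3LYP-D3(BJ)/def2-SVP. How much is left in the two breaking bonds? The bond order of C1-C3 at the transition state, 0.41, and that of C5-C3, 0.41, are about the same. The carbons of the diene frame show a C1-C4 bond order of 1.40 at the transition state, a C9-C5 bond order of 1.39 and a C4-C9 bond order of 1.36. The carbon-oxygen bond of the leaving unit shows a C3-O7 bond order of 2.26. What happens at the leaving atom itself? The carbonyl carbon appears as C3 with a charge of 0.40 e at the reactant end of the path and then as C3 with a charge of 0.21 e at the transition state.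

How much of the way have the two breaking bonds come? C1-C3 has covered 57% of the way to its product bond order, and C5-C3 has covered 58% of the way to its product bond order. The two breaking bonds have made 58% of their change in bond order on average. Does one bond run in front of the other? C5-C3 and C1-C3 are about equally far along at the transition state, with a synchronicity of 1.00 at the transition state. Along the path C5-C3 and C1-C3 change together, and the path has a single stage. As to the place of the saddle point on the path, the blind forecast that the transition state would be central holds: the saddle point is central.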